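The forecaster thought of a shift on first seeing the two structures: it pictured the cumulene carbon swinging from the carboxyl carbon onto the carbonyl oxygen. Let me lay the structures out for myself before I go on with that reasoning.

The reactant is `O=C=C=[CH:8][C:7](=[O:4])[OH:6]`. C8 is the end carbon of the cumulated chain. It carries one hydrogen and the acid group. C7 is the acid carbon, with O4 drawn double to it and O6 bearing the hydrogen. The product is `[H]/[O+:6]=[C-:7]\[O:4][CH:8]=C=C=O`. There C8 hangs on O4, and C7 keeps only its two oxygens. So C7-C8 breaks, and C8-O4 forms. The three atoms C7, C8 and O4 are all I need for the saddle point, and they make a ring of three atoms there.

Now the forecaster's line of thought. The forecaster pictured C8 bridging the carbon-oxygen unit in a triangle, and it thought that nothing else in the molecule would need to reorganise. The forecaster reasoned that the carbon left behind would be a carbene made out of a stable acid. It thought that the two oxygens on that carbon could help the new centre only in part. The forecaster judged the migrating carbon a poor bridging group, since it thought the chain behind it would pull electrons away. The climb was therefore expected to be very high. The forecaster argued that such a costly step should have a transition state like the product, that is, a late one. The old carbon-carbon bond was expected to be stretched beyond a long single bond. The new carbon-oxygen bond was expected to be clearly bonding yet still longer than in the finished product.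

I turn to the calculation, geometry at the start. What is the span of the breaking bond? The optimised structures have C7-C8 measuring 1.50 Å at the reactant end of the path and C7-C8 measuring 1.78 Å at the transition state. The forecast of 1.90 Å for C7-C8 is 0.12 Å longer than the calculated value and counts as a hit.

Next the new bond. At the saddle point I find C8-O4 measuring 1.55 Å, and the path ends with C8-O4 measuring 1.37 Å at the product end of the path. On this distance, the blind forecast of 1.75 Å for C8-O4 at the transition state is 0.20 Å longer than the calculated value.

Lengths are one view. Bond orders are another, and I need a convention for them: the charges are IAO charges and the bond orders are of Wiberg's kind, in the IAO basis, at B3LYP-D3(BJ)/def2-SVP. The triangle shows a C8-O4 bond order of 0.67 at the transition state and a C7-C8 bond order of 0.52. The two carbon-oxygen bonds at C7 come with a C7-O6 bond order of 1.32 and a C7-O4 bond order of 1.37. How far along is each of the two main bonds? C8-O4 has covered 64% of the way to its product bond order. C7-C8 has covered 48% of the way to its product bond order. On average the two forming and breaking bonds stand at 56% of their change in bond order. The path runs in one stage. That brings me to the place of the saddle point on the path: the blind forecast that the transition state would be late does not hold: the saddle point is central.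

The charges are worth a look as well. C7 carries 0.50 e on C7 at the reactant end of the path and 0.31 e on C7 at the transition state. C8 carries -0.10 e on C8 at the reactant end of the path and 0.12 e on C8 at the transition state. O4 carries -0.43 e on O4 at the reactant end of the path and -0.32 e on O4 at the transition state.

Only the energies remain. A word on how I count them: energies are given in electronic energy at ωB97M-V/def2-TZVP//B3LYP-D3(BJ)/def2-SVP in the gas phase, unless something else is named, and a barrier is counted from the minimum at the reactant end of the path. The two ends of the path are separated by a reaction energy in electronic energy between the minima at the two ends of the path at ωB97M-V/def2-TZVP//B3LYP-D3(BJ)/def2-SVP in the gas phase that comes to 48.7 kcal/mol. Two other functionals give me a cross-check on the height. One yields a barrier in electronic energy above the minimum at the reactant end of the path at B3LYP-D3(BJ)/def2-SVP in the gas phase that comes to 73.2 kcal/mol. Another yields a barrier in electronic energy above the minimum at the reactant end of the path at M06-2X/def2-TZVP//B3LYP-D3(BJ)/def2-SVP in the gas phase that comes to 71.8 kcal/mol. The value I commit to is a barrier in electronic energy above the minimum at the reactant end of the path at ωB97M-V/def2-TZVP//B3LYP-D3(BJ)/def2-SVP in the gas phase that comes to 73.9 kcal/mol. The blind forecast of 68.0 kcal/mol for the barrier in electronic energy above the minimum at the reactant end of the path at ωB97M-V/def2-TZVP//B3LYP-D3(BJ)/def2-SVP in the gas phase lies 5.9 kcal/mol under the calculated value.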